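`COc1cccc([C:3](=[O:2])[CH2:7][SiH:5](C)C)c1>>COc1cccc([C:3]([O:2][SiH:5](C)C)=[CH2:7])c1`

`C[SiH:5](C)[CH2:7][C:3](c1cccc(Br)c1)=[O:2]>>C[SiH:5](C)[O:2][C:3](c1cccc(Br)c1)=[CH2:7]`

Taken from left to right as drawn, each of the two reactions is a 1,3-shift of a silyl group from carbon to oxygen.

The methoxy member and the bromo member share one reacting core, and the same four atoms carry every bond change in both: O2, C3, C7 and Si5. On the left-hand side of each stands an aryl ketone: C3 is double-bonded to O2 and carries the benzene ring and the methylene carbon C7, and C7 holds a dimethylsilyl group through Si5. On the right-hand side of each stands a silyl enol ether: Si5 is bonded to O2, and C7 is a terminal methylene end on C3. The new bond on the right-hand side is Si5-O2, and Si5-C7 is gone. C3-O2 drops to a single bond, and C7-C3 rises to a double bond. The one changed group is on the benzene ring: the methoxy member has a methoxy group there, the bromo member a bromine atom. On both sides of both reactions that group stands further off from the reacting atoms: it is on neither C3 nor a carbon next to it, but on the ring carbon meta to the one bonded to C3.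

Both reaction energies are defined alike: the difference between the reactant and the product, each at its lowest located minimum, with the left-hand side subtracted; the reaction energies compared come from the single level B3LYP-D3(BJ)/def2-SVP, for the gas phase; reaction energies are ranked with their signs, the more negative being the lower, and not ranked at 1.0 kcal/mol or less apart; reactants and products keep the structures optimised at B3LYP-D3(BJ)/def2-SVP, where their harmonic frequencies are computed as well; each free energy is that of ideal gases at 1 atm and 298.15 K.

In electronic energy, -5.4 kcal/mol is computed as the reaction energy of the methoxy member, -6.9 kcal/mol as that of the bromo member, so that the bromo member lies 1.5 kcal/mol lower.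

For the reaction energy in free energy the calculation returns -5.1 kcal/mol for the methoxy member and -7.3 kcal/mol for the bromo member; the difference comes to 2.2 kcal/mol, and the lower value belongs to the bromo member.

On paper, the bromo member's reaction forwards and the methoxy member's backwards add up to an exchange, whose energy is the bromo member's reaction energy less the methoxy member's.

As the kind of energy changes, the methoxy member's reaction energy shifts by +0.3 kcal/mol, the bromo member's by -0.4 kcal/mol; the difference was -1.5 kcal/mol and becomes -2.2 kcal/mol: a change of 0.7 kcal/mol.

From 185 reactions of this class 196 pairs were formed and counted: 0.6 kcal/mol is the median size of a difference's change, 0.5 kcal/mol that of a reaction energy's shift; in eight pairs out of ten the change is 1.2 kcal/mol or less; a lower member can be named in electronic energy in 145 pairs: in free energy the same member is lower in 136, the other in none, and the call is too close in 9; this pair was itself counted for the class.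

On a further pair from this class, the difference in electronic energy is kept as the estimate in free energy, with 1.2 kcal/mol either way covering eight cases out of ten; the ranking is kept in 136 of 145 ranked pairs; here the difference is no steadier than a single reaction energy, whose median shift is 0.5 kcal/mol against 0.6 kcal/mol; the 1.2 kcal/mol reflects how the differences scatter, not how accurate the harmonic treatment is.

For this pair the rule is off by 0.7 kcal/mol, a miss within the 1.2 kcal/mol that covers eight pairs in ten; and the bromo member keeps the lower reaction energy from electronic energy to free energy.

How often such an estimate holds was counted on some computed cases of the class; for further cases it may hold less often.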